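`C[C:9]#[N+:8][O-:4].C=CCN1C(=O)[CH:5]=[CH:6]C1=O`

Five atoms make up the ring in which the bonds change: C9, N8, O4, C6 and C5. Three of them come from one molecule, two from the other.

The three-atom part is acetonitrile oxide, `C[C:9]#[N+:8][O-:4]`. C9 carries the methyl group and is drawn with a triple bond to N8. N8 has the formal positive charge and O4 the formal negative charge; neither carries any other group.

The two-atom part is the C5-C6 double bond of the maleimide `C=CCN1C(=O)[CH:5]=[CH:6]C1=O`. Note the ring here: it has five members, namely the nitrogen, two carbonyl carbons and the two alkene carbons. C5 and C6 each carry one hydrogen, and each is bonded to one of the carbonyl carbons. The ring nitrogen stands between the two carbonyl carbons and carries an allyl group. The allyl group's own double bond is no part of the reacting ring.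

What happens, in one step: C9-C5 forms and O4-C6 forms; C9-N8 drops to a double bond and C5-C6 drops to a single bond.

The product is `C=CCN1C(=O)[C@@H:5]2[C:9](C)=[N:8][O:4][C@@H:6]2C1=O`, with two five-membered rings sharing one carbon-carbon bond. Going round the new ring: C5, C9, N8, O4, C6, back to C5. No formal charges remain. The methyl group stays on C9, now a ring carbon. C5 and C6 keep their hydrogens and their carbonyl neighbours, and both are now the shared atoms of the two rings. O4 stands between N8 and C6. The imide part stays whole, with both carbonyl groups, and the allyl group stays on its nitrogen with its double bond untouched.

54 reactions that we have computed ourselves make up a card of this reaction's class: each, as drawn, a 1,3-dipolar cycloaddition of a nitrile oxide to an alkene, each with a path that joins its two ends; all of them pair a nitrile oxide with a doubly activated cyclic alkene. The level is ωB97M-V/def2-TZVP//B3LYP-D3(BJ)/def2-SVP in the gas phase, the energies are electronic, and a barrier counts from the separated molecules. Eight of ten barriers of the card lie between 5.1 kcal/mol and 12.6 kcal/mol; the median is 7.4 kcal/mol. Tried on its own members, each left out in turn, the median of the others misses the calculated barrier by 2.3 kcal/mol on the mean; 56% of these estimates lie within two kcal/mol. Made without this reaction, the estimate is 7.3 kcal/mol. Computed for this reaction itself, the barrier is 7.5 kcal/mol. Against the card's middle eight tenths this barrier lies inside the span. The estimate is 0.2 kcal/mol too low; this miss is smaller than the card's mean error, 2.3 kcal/mol. At the saddle point, C9-C5 measures 2.11 Å to 2.24 Å in eight of ten of the card's reactions, 2.16 Å by the card's estimate and 2.17 Å in the calculation; O4-C6 measures 2.20 Å to 2.38 Å in eight of ten of the card's reactions, 2.29 Å by the card's estimate and 2.26 Å in the calculation. As judged by how far its bonds have changed, the saddle point is early.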